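What has to happen in `COC(OC)/[N:5]=[C:7](\C)[N:6](C)[C:3](C)=O>>COC(OC)[N:5](/[C:7](C)=[N:6]/C)[C:3](C)=O` is plain: C3-N5 forms and C3-N6 breaks. Those two bond changes take the acetyl group, whose carbonyl carbon is C3, off one nitrogen and put it on the other. Take the reactant `COC(/[N:5]=[C:7](\C)[N:6](C)[C:3](C)=O)OC` atom by atom. N5 carries the dimethoxymethyl group, a carbon with two methoxy groups on it, and is double-bonded to C7. C7 carries a methyl group and is single-bonded to N6. N6 carries a methyl group and the acetyl group, which gives it three carbon neighbours, while N5 has two.

Now the product `C/[N:6]=[C:7](\C)[N:5]([C:3](C)=O)C(OC)OC`. N5 has three carbon neighbours here: the dimethoxymethyl carbon, C7 and C3. N6 has two, its methyl group and C7. C7 still carries its methyl group and stays bonded to both nitrogens. So the drawn double bond has changed places as well: N6-C7 rises to a double bond and C7-N5 drops to a single bond. The two compounds have the same atoms, so this is an isomerisation: nothing enters and nothing leaves. No hydrogen changes place, and the dimethoxymethyl group and the methyl groups go through unchanged as drawn. The carbonyl group of the acetyl unit also stays as drawn, a carbon-oxygen double bond on both sides. N5 and N6 are both bonded to C7, so the acetyl group passes between two atoms that share a neighbour. What remains to ask is how high the saddle point of this transfer stands.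

Energies are electronic, at B3LYP-D3(BJ)/def2-SVP; the barrier is counted from the minimum at the reactant end of the path; each number in a solvent rests on single points at the gas-phase geometries and is set against the gas phase; 0.5 kcal/mol or less counts as about the same. The calculation finds a barrier of 27.6 kcal/mol in the gas phase for this transfer. For acetonitrile, the conductor-like model lowers the barrier by 1.2 kcal/mol; SMD lowers it by 1.2 kcal/mol. For toluene, the conductor-like model lowers the barrier by 0.6 kcal/mol; SMD lowers it by 0.9 kcal/mol. Acetonitrile leaves the barrier 0.6 kcal/mol below where toluene leaves it, both in the conductor-like model. The charges are IAO charges. The labelled atoms are N5 and N6, the two nitrogens, C7, the carbon between them, and C3, the carbonyl carbon of the acetyl group; at them C3-N5 forms, C3-N6 breaks, N6-C7 rises to a double bond and C7-N5 drops to a single bond. At the transition state the labelled atoms bear about as much charge, signs aside, as at the reactant end of the path. Take 100 steps computed alike whose labelled atoms bear about as much charge, signs aside, at the transition state: acetonitrile in the conductor-like model lowers the barrier in 51 of them, leaves it about the same in 33 and raises it in 16; this step is among the 51 with the lower barrier; in SMD acetonitrile lowers this step's barrier.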